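Which bonds change in `FC(F)(F)O[C:3]1=[CH:6][C@H:5]2CC[C@@H:7]1[C:2]2=[O:4]>>[O+:4]#[C-:2].FC(F)(F)O[C:3]1=[CH:7]CC[CH:5]=[CH:6]1`, and what is each molecule on the two sides?

C5-C2 breaks and C7-C2 breaks, while C5-C6 rises to a double bond, C3-C7 rises to a double bond, and C6-C3 drops to a single bond.

The step drawn here, read from left to right, is a cheletropic loss of carbon monoxide from a cyclic ketone to a diene.

The reactant is a bridged bicyclic ketone. C5 and C7 are its bridgeheads, each bearing one hydrogen, and three bridges link them: the carbonyl carbon C2 alone, the alkene pair C6 and C3, and a chain of two methylene groups. C3 carries a trifluoromethoxy group, joined through its oxygen, and C6 carries a hydrogen.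

The diene `FC(F)(F)O[C:3]1=[CH:7]CC[CH:5]=[CH:6]1` is a cyclohexadiene with a six-membered ring. C5 and C7 are stereocentres in the ketone and alkene carbons in the diene, each bound to one methylene group of the chain. The other product, `[C-:2]#[O+:4]`, is carbon monoxide, made up of C2 and O4 and drawn with a positive charge on O4 and a negative charge on C2. C2-O4 is drawn double in the ketone and triple in carbon monoxide.

The energies are electronic, in the gas phase; a reaction energy is the difference between the separate, relaxed molecules of the two sides; both levels are run on one set of geometries, from B3LYP-D3(BJ)/def2-SVP.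

The reaction energy of this step is 3.8 kcal/mol at M06-2X/def2-TZVP, 6.1 kcal/mol at ωB97M-V/def2-TZVP; the shift is +2.3 kcal/mol.

Among the 454 steps counted for this class, shifts run from +1.0 kcal/mol to +2.6 kcal/mol in eight cases of ten, with a median of +1.8 kcal/mol; this step is among those counted and lies inside that span.

With a further step of this class in hand, the class's rule gives its reaction energy at ωB97M-V/def2-TZVP as the one at M06-2X/def2-TZVP plus 1.8 kcal/mol; the margin is 0.8 kcal/mol, that span's farthest reach from its median; that margin is on the change of level alone.

For this step the rule yields 3.8 kcal/mol plus 1.8 kcal/mol, that is 5.6 kcal/mol; the calculation at ωB97M-V/def2-TZVP has 6.1 kcal/mol; the difference, 0.5 kcal/mol, is inside the margin.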